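`C[C@@:9](c1c(F)c(F)c(F)c(F)c1F)([CH2:2][CH:3]=[CH2:5])[CH:1]=[CH2:8]`

We have C5-C8 to make and C2-C9 to break, and the step as drawn is `C[C@@:9](c1c(F)c(F)c(F)c(F)c1F)([CH2:2][CH:3]=[CH2:5])[CH:1]=[CH2:8]>>C/[C:9](c1c(F)c(F)c(F)c(F)c1F)=[CH:1]/[CH2:8][CH2:5][CH:3]=[CH2:2]`. Let us read it atom by atom. C9 carries a methyl group and a pentafluorophenyl ring, and it also carries two carbon arms: C1, double-bonded to C8, and the methylene C2, which leads to C3, double-bonded to C5. So C5 and C8, the terminal carbons of those arms, are the atoms that have to meet. The double bonds have to move as well. C3-C2 rises to a double bond and C9-C1 rises to a double bond, while C5-C3 drops to a single bond and C1-C8 drops to a single bond. What we end up with is an open chain: C9 keeps its methyl group and its ring, and C2 is now a terminal methylene.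

The step drawn here, read from left to right, is a Cope rearrangement.

All our structures come from one optimisation: the saddle point and the minima on both sides were optimised at B3LYP-D3(BJ)/def2-SVP, and every other level on our board is a single point on those structures. At the saddle point the reacting atoms form a ring of six atoms, in a chair. So what is open? How high does the barrier stand above the reactant? How far does that number differ from level to level, when we take away the dispersion term, change the basis set or change the functional? And how far does the reaction energy differ?

Energies are given in electronic energy at B3LYP-D3(BJ)/def2-SVP in the gas phase and a barrier is counted from the reactant at its lowest located minimum, unless something else is named.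

We take the shifts before the barriers themselves, beginning with the dispersion term of the level we optimised at. At B3LYP-D3(BJ)/def2-SVP, in electronic energy, the D3(BJ) dispersion term lowers the barrier, counted from the reactant at its lowest located minimum, by 2.2 kcal/mol. Now we change the basis set and drop the dispersion term in one move. From B3LYP-D3(BJ)/def2-SVP to B3LYP/6-31G(d)//B3LYP-D3(BJ)/def2-SVP the barrier, counted from the reactant at its lowest located minimum, rises by 1.5 kcal/mol; both barriers are in electronic energy in the gas phase. Next we return to the original basis set, keep the dispersion term and change the functional. From B3LYP-D3(BJ)/def2-SVP to PBE0-D3(BJ)/def2-SVP//B3LYP-D3(BJ)/def2-SVP the barrier, counted from the reactant at its lowest located minimum, rises by 2.2 kcal/mol; both barriers are in electronic energy in the gas phase.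

Now the barriers themselves, in the same order, with the level of the optimisation at the head of the column. The calculation starts us with a barrier that comes to 29.2 kcal/mol above the reactant at its lowest located minimum, in electronic energy at B3LYP-D3(BJ)/def2-SVP in the gas phase. Beneath it we write a barrier that comes to 31.4 kcal/mol above the reactant at its lowest located minimum, in electronic energy at B3LYP/def2-SVP//B3LYP-D3(BJ)/def2-SVP in the gas phase. Then comes a barrier that comes to 30.7 kcal/mol above the reactant at its lowest located minimum, in electronic energy at B3LYP/6-31G(d)//B3LYP-D3(BJ)/def2-SVP in the gas phase. The column closes with a barrier that comes to 31.4 kcal/mol above the reactant at its lowest located minimum, in electronic energy at PBE0-D3(BJ)/def2-SVP//B3LYP-D3(BJ)/def2-SVP in the gas phase.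

That leaves the step as a whole, from reactant to product, and we keep the same order of levels. Our second column opens with a -10.6 kcal/mol reaction energy between the reactant and the product, each at its lowest located minimum, in electronic energy at B3LYP-D3(BJ)/def2-SVP in the gas phase. Beneath it we write a -11.9 kcal/mol reaction energy between the reactant and the product, each at its lowest located minimum, in electronic energy at B3LYP/def2-SVP//B3LYP-D3(BJ)/def2-SVP in the gas phase. Then comes a -12.0 kcal/mol reaction energy between the reactant and the product, each at its lowest located minimum, in electronic energy at B3LYP/6-31G(d)//B3LYP-D3(BJ)/def2-SVP in the gas phase. The column closes with a -10.8 kcal/mol reaction energy between the reactant and the product, each at its lowest located minimum, in electronic energy at PBE0-D3(BJ)/def2-SVP//B3LYP-D3(BJ)/def2-SVP in the gas phase.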